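`Clc1cccc([C:7]#[N+:2][O-:1])c1.C1[CH:4]=[CH:3]1`

The ring of five reacting atoms at the saddle point of this step, C7, N2, O1, C3 and C4, draws three atoms from one partner and two from the other in `Clc1cccc([C:7]#[N+:2][O-:1])c1.C1[CH:4]=[CH:3]1>>Clc1cccc([C:7]2=[N:2][O:1][C@H:3]3C[C@@H:4]23)c1`. The partner that supplies three of them is `[O-:1][N+:2]#[C:7]c1cccc(Cl)c1`, a nitrile oxide: C7 is triple-bonded to N2, N2 bears a formal positive charge, and O1, at the end of the chain, bears a formal negative charge. C7 also carries a phenyl ring with a chlorine atom meta to it. The other partner is `[CH:3]1=[CH:4]C1`, cyclopropene: C3 and C4 are joined by a double bond, each carries one hydrogen, and a methylene carbon links them to complete a three-membered ring.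

The chain C7, N2, O1 has two ends, and the double bond offers two carbons. In the drawn reaction, the carbon end of the chain bonds to C4 and the oxygen end bonds to C3. C3 and C4 are equivalent in the drawn cyclopropene, so the opposite pairing gives the same connectivity. Two bonds form in this step, C7-C4 and O1-C3, and no bond breaks outright. The drawn product is bicyclic: an isoxazoline ring containing C7, N2, O1, C3 and C4 is fused along the C3-C4 bond to a cyclopropane ring, which retains the methylene carbon. It has a double bond between C7 and N2, a single bond between C3 and C4, and no formal charge on any atom. The phenyl ring and its chlorine are drawn alike on both sides of the arrow.

No structure was relaxed in a solvent: each number there rests on single points at the gas-phase geometries and is set against the gas phase; energies are electronic, at B3LYP-D3(BJ)/def2-SVP, the barrier counted from the complex of the two partners; 0.5 kcal/mol or less counts as about the same. For the formation of C7-C4 and O1-C3 in this step, the calculation gives a barrier of 10.3 kcal/mol in the gas phase. The conductor-like model raises the barrier by 0.5 kcal/mol in acetonitrile and raises it by 0.3 kcal/mol in toluene: both count as about the same as in the gas phase. As drawn, C3 and C4 are stereocentres in the product. SMD raises the barrier by 0.7 kcal/mol in acetonitrile and raises it by 0.7 kcal/mol in toluene. The methylene carbon between C3 and C4 is no member of the ring of reacting atoms. For each solvent the two continuum models, the conductor-like one and SMD, give barriers within 0.5 kcal/mol of each other. The charges are IAO charges. The labelled atoms are the nitrile oxide carbon C7, its nitrogen N2 and its oxygen O1, and the two alkene carbons C3 and C4 of the cyclopropene; at them C7-C4 and O1-C3 form, C7-N2 drops to a double bond and C4-C3 drops to a single bond. Signs aside, the labelled atoms bear about as much charge at the transition state as at the reactant end of the path. Of every 100 steps computed alike whose labelled atoms bear about as much charge, signs aside, at the transition state, acetonitrile in the conductor-like model lowers the barrier in 51, leaves it about the same in 33 and raises it in 16: this step is one of the 33 with about the same barrier; in SMD acetonitrile raises this step's barrier.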